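`CC[C:4](C(=O)OC)=[N+:7]=[N-:9].C1[CH:6]=[CH:8]1`

Two bonds have to be made in this cycloaddition, C4-C6 and N9-C8, and no bond of the drawn structures is lost outright. The partners are the diazo ester `CCC(=[N+]=[N-])C(=O)OC`, written with labels as `CC[C:4](C(=O)OC)=[N+:7]=[N-:9]`, and cyclopropene, `C1[CH:6]=[CH:8]1`. In the diazo compound C4 carries an ethyl group and a methyl ester group and is doubly bonded to N7, which bears the formal positive charge; N9, at the end of the chain, bears the formal negative charge. In the three-membered ring C6 and C8 are the two carbons of the double bond. The product `CC[C@:4]1(C(=O)OC)[N:7]=[N:9][C@@H:8]2C[C@H:6]12` is a bicycle: the three-membered ring is kept, and a new five-membered ring made of C4, N7, N9, C8 and C6 is fused to it.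

The drawn structures also fix what happens to the bonds that remain. C4-N7 drops to a single bond. C6-C8 drops to a single bond as well. N7 and N9 are joined by a double bond in the product, with no formal charges left. At the transition state the reacting atoms form a ring of five atoms, and the ester carbonyl group is s-trans to the reacting C4-N7 double bond.

What the structures leave open can be put as three questions. Where along the path does the transition state lie? How do the two new bonds stand relative to one another there? And does the path hold any intermediate stop between the complex and the bicycle?

Two conventions are needed for what comes next. On the side of the energies, barriers are counted from the complex of the two partners; unless something else is named they are given in electronic energy, in the gas phase, at B3LYP-D3(BJ)/def2-SVP. On the side of the bonding, bond orders are Wiberg bond orders in the IAO basis.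

The place to begin is the reactant end, and the thing to look at is the pair of contacts between the ends of the diazo unit and the two ring carbons: at 4% of the stretch of the path in which the bonds change the electronic energy at B3LYP-D3(BJ)/def2-SVP in the gas phase is 6.2 kcal/mol above the complex of the two partners, with C4-C6 at 2.62 Å (bond order 0.06), N9-C8 at 2.63 Å (0.06).

From this point the matter of interest is the top of the profile. According to the calculation, the transition state comes at 34% of the stretch of the path in which the bonds change. In terms of bonding, judged by how far the bond changes have come, the transition state is early. On the comparison of the two contacts at that geometry, C4-C6 and N9-C8 are about equally far along at the transition state. The midpoints of the two changes are also located: C4-C6 is half changed at 48% of the stretch of the path in which the bonds change, and N9-C8 is half changed at 52% of that stretch. As to stops on the way, the path runs in one stage.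

The height of the top is the next quantity. The path's own level yields a barrier in electronic energy above the complex of the two partners at B3LYP-D3(BJ)/def2-SVP in the gas phase that comes to 12.5 kcal/mol. A single-point treatment on the same geometries returns a barrier in electronic energy above the complex of the two partners at ωB97M-V/def2-TZVP//B3LYP-D3(BJ)/def2-SVP in the gas phase that comes to 14.6 kcal/mol.

What remains is the product side, where the two contacts of the five-membered ring and the energy relative to the complex are again the things to inspect: at 77% of the stretch of the path in which the bonds change the electronic energy at B3LYP-D3(BJ)/def2-SVP in the gas phase is 16.0 kcal/mol below the complex of the two partners, with C4-C6 at 1.78 Å (bond order 0.84), N9-C8 at 1.86 Å (0.77).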